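At the reactant end of the path stand the two partners of this reaction, and the whole change as drawn is `COC(=O)[C:8]#[N+:4][N-:9]C.CO[C@@H](C)[CH:6]=[O:3]>>COC(=O)[C:8]1=[N:4][N:9](C)[C@H:6]([C@H](C)OC)[O:3]1`. As drawn, from left to right, this step is a 1,3-dipolar cycloaddition of a nitrile imine to a carbonyl group.

One partner, `COC(=O)[C:8]#[N+:4][N-:9]C`, holds a chain of three atoms: C8 at one end, carrying the ester group, N4 in the middle, and N9 at the other end, carrying a methyl group. C8-N4 is drawn as a triple bond. N4 bears a formal positive charge and N9 a formal negative charge. The other partner, `CO[C@@H](C)[CH:6]=[O:3]`, has its carbonyl group at C6 and O3. C6 carries one hydrogen and is joined to the stereocentre that bears the methoxy and methyl groups.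

Now read across to `COC(=O)[C:8]1=[N:4][N:9](C)[C@H:6]([C@H](C)OC)[O:3]1`. Two bonds form, C8-O3 and N9-C6. N9 binds C6 and C8 binds O3, so each end of the chain meets one atom of the carbonyl group. The atoms C8, N4, N9, C6 and O3 close into a ring of five atoms. O3-C6 drops to a single bond, and C8-N4 is drawn as a double bond in the ring. Both formal charges are gone from the drawing, and C6 has become a stereocentre of its own, next to the one that carries the methoxy group.

Following these atoms along the path takes two conventions. What follows is electronic energy at B3LYP-D3(BJ)/def2-SVP in the gas phase, with each barrier counted from the complex of the two partners, wherever nothing else is named. Charges are IAO charges and bond orders are Wiberg bond orders in the IAO basis.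

In the calculation, for the pairs C8 with O3 and N9 with C6, the point at 3% of the stretch of the path in which the bonds change has an electronic energy at B3LYP-D3(BJ)/def2-SVP in the gas phase of 3.9 kcal/mol above the complex of the two partners, with 2.66 Å for C8-O3 (bond order 0.04), 2.44 Å for N9-C6 (0.10). The path runs in one stage.

Where does the transition state lie? 45% of the stretch of the path in which the bonds change lies before the transition state.

How high does it stand? The calculation gives a 7.9 kcal/mol barrier in electronic energy above the complex of the two partners at B3LYP-D3(BJ)/def2-SVP in the gas phase. Beside it stands a 9.8 kcal/mol barrier in electronic energy above the complex of the two partners at ωB97M-V/def2-TZVP//B3LYP-D3(BJ)/def2-SVP in the gas phase.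

How far have the two forming bonds come at the transition state? The two forming bonds have made 25% of their change in bond order at the transition state, on average: by that measure (under 40% early, over 60% late) it is early; where it lies on the way, in per cent of the stretch, is another measure.

What separates C8 from O3, and N9 from C6, at the top of the climb? The point at 45% of the stretch of the path in which the bonds change has an electronic energy at B3LYP-D3(BJ)/def2-SVP in the gas phase of 7.9 kcal/mol above the complex of the two partners, with 2.19 Å for C8-O3 (bond order 0.20), 2.11 Å for N9-C6 (0.31). The point at 45% of that stretch is not the path's end: its energy stands 55.3 kcal/mol above the minimum at the product end of the path. The full step comes to a -47.4 kcal/mol reaction energy in electronic energy between the minima at the two ends of the path at B3LYP-D3(BJ)/def2-SVP in the gas phase.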